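Student: How does `C1CC12COC2` get from a saturated ring carbon to `[C-]1=[O+]CC12CC2` and `[H][H]`, and how high is the climb?

Start with what the drawing shows. The labelled reaction is `C1CC12C[O:5][CH2:7]2>>C1CC12C[O+:5]=[C-:7]2.[H][H]`. The reactant holds a four-membered ring with one oxygen, O5, and that ring shares a single spiro carbon with a cyclopropane ring. C7 is a methylene carbon of the four-membered ring. Its ring neighbours are O5 on one side and the spiro carbon on the other, and it carries the two hydrogens H7a and H7b. The second methylene carbon next to O5 takes no part. Three bonds change as drawn: C7-H7a breaks, C7-H7b breaks, and H7a-H7b forms. In the product C7 bears no hydrogen, it is drawn with a negative formal charge, and it is drawn with a double bond to a positively charged O5. C7, H7a and H7b make up the three-membered ring of reacting atoms at the transition state.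

What would one expect from the structures alone? A forecaster reasoned that two bonds from carbon to hydrogen must be given up while only one new bond is made. It reasoned that the divalent carbon left behind would be costly even with the lone pair of the neighbouring oxygen feeding it, and that the arrangement at the saddle point would be tight. The forecaster thought the oxygen would ease the cost somewhat, and it expected the cyclopropane ring to act as a spectator. From all this it guessed its barrier. The forecaster argued that the product should lie high in energy, so it expected a late transition state. It pictured H7b leaving in a hydride-like fashion, with H7a expected to come after as a proton and the bond between the two hydrogens expected to close at the end. The forecaster held that these motions would overlap around a single saddle point, so it expected a path in one stage.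

Now the path itself, with two conventions stated beforehand. For the energies, the level is B3LYP-D3(BJ)/def2-SVP in the gas phase and the energies are given in electronic energy, unless something else is named; a barrier is counted from the minimum at the reactant end of the path. For the bonds, the bond orders are of Wiberg's kind, in the IAO basis.

Near the reactant end, look at how differently the two hydrogens stand on C7 and how far they are from each other: at 9% of the stretch of the path in which the bonds change the electronic energy at B3LYP-D3(BJ)/def2-SVP in the gas phase is 65.7 kcal/mol above the minimum at the reactant end of the path, with H7a-H7b at 1.41 Å (bond order 0.03), C7-H7a at 1.10 Å (0.90), C7-H7b at 1.56 Å (0.79).

Where does the top of the path lie? In the calculation the transition state comes at 37% of the stretch of the path in which the bonds change. On its position: the blind forecast that the transition state would be late does not hold: judged by how far the bond changes have come, the transition state is early. The calculation gives an 85.4 kcal/mol barrier in electronic energy above the minimum at the reactant end of the path at B3LYP-D3(BJ)/def2-SVP in the gas phase. Beside it stands an 89.5 kcal/mol barrier in electronic energy above the minimum at the reactant end of the path at ωB97M-V/def2-TZVP//B3LYP-D3(BJ)/def2-SVP in the gas phase. On the height: the blind forecast of 85.0 kcal/mol for the barrier in electronic energy above the minimum at the reactant end of the path at B3LYP-D3(BJ)/def2-SVP in the gas phase came out 0.4 kcal/mol too low, which counts as a hit.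

Do the three bonds change one by one? On the sequence: the blind forecast that C7-H7b would change before H7a-H7b along the path has the numbers leaning in its favour: near the reactant end they put C7-H7b ahead, though not by enough on every measure for a firm call. For the pair that shares H7a, C7-H7a and H7a-H7b are about equally far along at the transition state.

Beyond the top, look at the distance between the two hydrogens and at what still ties them to C7: at 77% of the stretch of the path in which the bonds change the electronic energy at B3LYP-D3(BJ)/def2-SVP in the gas phase is 76.0 kcal/mol above the minimum at the reactant end of the path, with H7a-H7b at 0.77 Å (bond order 0.84), C7-H7a at 1.75 Å (0.15), C7-H7b at 2.36 Å (0.12).

That leaves the shape of the path as a whole: the blind forecast that the path would run in one stage holds: the path runs in one stage.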